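The bonds at stake in `Clc1cccc(C2([S@@H+:4][SiH2-:3])CC2)c1>>Clc1cccc(C2([S:4][SiH3:3])CC2)c1` are Si3-H4, which forms, and S4-H4, which breaks. The step drawn here, read from left to right, is a shift of a hydrogen from sulfur to silicon in the Lewis adduct of a silylene with a single thiol molecule, the second half of the insertion into the S-H bond, computed in the gas phase. The left-hand structure is one molecule, the adduct, and its two reacting atoms stand next to each other. S4 bears a formal positive charge and carries H4 as its one hydrogen. Si3 bears a formal negative charge and carries two hydrogens, neither of them the former H4. The third bond of S4 runs to a carbon of a three-membered ring of carbon atoms. That ring carbon has no hydrogen, and its remaining bond outside the ring runs to a benzene ring, where a chlorine stands meta to the point of attachment. The other two carbons of the three-membered ring are methylene groups. The benzene ring carries no further substituent. The right-hand structure is also one molecule, a neutral silyl sulfide and an isomer of the adduct. Its Si3 heads a silyl group of three hydrogens, H4 among them, and its S4 has two bonds, with no hydrogen and no formal charge. Each reaction energy is the difference between the reactant and the product, each at its lowest located minimum: what the product side has, less what the reactant side has; the class is one in which one molecule becomes another; energies, geometries and harmonic frequencies alike come from B3LYP-D3(BJ)/def2-SVP, gas phase. This step has an electronic reaction energy of -44.5 kcal/mol; with zero-point energy it stands at -43.6 kcal/mol: a correction of +0.9 kcal/mol. The correction is a change in zero-point energy, the energy that every vibration keeps even at absolute zero: as many molecules leave as entered, and what changes is how stiff the vibrations are. Whatever the class, over 17,607 computed steps in which one molecule becomes another, the largest with 26 non-hydrogen atoms, the median correction is 0.0 kcal/mol, four in five from -0.9 kcal/mol to +1.9 kcal/mol; without a class to go by, the rule by the count of molecules gives the estimate: the electronic reaction energy itself, with a margin of 1.9 kcal/mol. Counting this class alone, 141 steps give a median correction of +0.8 kcal/mol, four in five between +0.7 kcal/mol and +1.0 kcal/mol; this step lies inside that range. With the class known, add 0.8 kcal/mol to a further step's electronic reaction energy to get the one with zero-point energy, with a margin of 0.2 kcal/mol (how far that range reaches from its median: at least four in five of the counted steps stay within that margin); such a margin covers the correction alone and says nothing of how accurate either reaction energy is. This step by the count of molecules: -44.5 kcal/mol unchanged, against -43.6 kcal/mol from the calculation, a gap of 0.9 kcal/mol, inside the count's margin of 1.9 kcal/mol. The class's rule yields -44.5 kcal/mol plus 0.8 kcal/mol, that is -43.7 kcal/mol, and leaves 0.1 kcal/mol to the computed -43.6 kcal/mol: inside the class's margin of 0.2 kcal/mol; the nearer estimate is the class's.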